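How high is the barrier in `C(c1ccccc1)c1[nH]c[c:7]([O-:5])c(c1)=O.c1cc(ccc1[CH2:4][Br:2])F>>c1cc(Cc2cc([c:7](c[nH]2)[O:5][CH2:4]c2ccc(cc2)F)=O)ccc1.[Br-:2]`, and how long are the two changing bonds at the saddle point?

That is a good question, so let us take it slowly. Look first at what a forecaster could see. It saw these structures and the bonds that change, and it saw no number of the calculation. You can read the same drawings yourself. The substrate has a six-membered ring holding one nitrogen, and that ring carries a carbonyl group and a benzyl group. O5 stands on C7 of that ring and bears the negative charge. The fluorobenzyl bromide carries Br2 on its methylene carbon C4. O5-C4 forms and C4-Br2 breaks. The change drawn is a displacement of halide from an alkyl halide by an aryloxide.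

Now follow the forecaster's thinking. The forecaster pictured O5 attacking C4 from the rear while bromide left. It reasoned that the two partners would first bind to each other, and that some of this binding would have to be given up to reach the transition state. The forecaster argued that the charge on O5 was spread into the ring, which should raise the barrier. Against this, the forecaster judged that the aryl ring at C4 would stabilise the transition state. It thought the para fluorine would matter little. It assumed bromide would be a good leaving group at a primary carbon. From these effects the forecaster inferred a number for the barrier. It expected a step that released energy in moderation. It expected the transition state to be fairly central and somewhat loose, and it guessed a length for each of the two changing bonds.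

Now we can turn to the calculation. OrbMol v2 (a neural network potential) produced geometries and energies. The zero is the complex of the two partners, in gas-phase electronic energy, save where noted.

Take the height of the step. This reaction has a barrier of 9.5 kcal/mol. The blind guess of 11.5 kcal/mol for the barrier came out 2.0 kcal/mol too high. The barrier comes from one initial conformer.

How far have the bonds changed at the transition state? GFN2-xTB gave the Wiberg bond orders and the charges. The calculation yields O5-C4 with a bond order of 0.26 at the saddle point, C4-Br2 with a bond order of 0.50 and C7-O5 with a bond order of 1.33.

Now for the distances, with the breaking bond as the next thing to look at. The optimised structures show C4-Br2 of length 1.99 Å at the path's start and C4-Br2 measuring 2.42 Å in the transition structure. The guess of 2.35 Å for C4-Br2 turned out 0.07 Å too short.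

One bond remains for you. On the forming side, the computed geometries have O5-C4 measuring 1.44 Å at the end of the path and O5-C4 measuring 2.10 Å in the transition structure. The forecast of 2.02 Å for O5-C4 turned out 0.08 Å too short. The potential aims to copy ωB97M-V in def2-TZVPD.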